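Which bonds have to be made and broken in `O=[C:1]([CH:7]=[N+:9]=[N-:5])[CH2:2]CBr>>[N:5]#[N:9].O=[C:1]=[CH:7][CH2:2]CBr`? C2-C7 forms, C2-C1 breaks and C7-N9 breaks.

As drawn, from left to right, this step is a Wolff rearrangement.

What is the reactant? `[N-:5]=[N+:9]=[CH:7][C:1](=O)[CH2:2]CBr` is a diazo ketone. The carbonyl carbon C1 bears the oxygen and two carbon neighbours, C7 and C2. C7 is the diazo carbon, with one hydrogen and a double bond to N9, which carries the positive formal charge; N9 is doubly bonded to N5, which carries the negative formal charge. C2 is a methylene carbon, joined to a further methylene carbon that bears the bromine.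

What is new in the products? N9 and N5 leave as dinitrogen, `[N:5]#[N:9]`, and N9-N5 is a triple bond. In the ketene `O=[C:1]=[CH:7][CH2:2]CBr`, C1-C7 rises to a double bond, and C7 now bears C2 with its bromine-bearing chain.

Barriers from the reactant at its lowest located minimum, in electronic energy, in the gas phase, on geometries optimised at B3LYP-D3(BJ)/def2-SVP.

The barrier of this step: 43.9 kcal/mol at B3LYP/def2-SVP; 44.7 kcal/mol at B3LYP-D3(BJ)/def2-SVP; the move, +0.8 kcal/mol.

For that change the class's median is 0.0 kcal/mol over 107 steps computed alike; eight of ten lie between -0.8 kcal/mol and +0.7 kcal/mol; this step lies over the upper end of that span.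

A small median move, 0.0 kcal/mol: the allowance is what to mind; what carries over to a next step computed alike is the barrier at B3LYP/def2-SVP plus the class's median, with an allowance of 0.8 kcal/mol, as an estimate of the barrier at B3LYP-D3(BJ)/def2-SVP: eight of ten or more of the counted steps lay inside.

With nothing added this step's barriers at B3LYP/def2-SVP and at B3LYP-D3(BJ)/def2-SVP lie 0.8 kcal/mol apart; the class's median added gives a sum of 43.9 kcal/mol, 0.8 kcal/mol away: within the allowance; the allowance is the greater distance from the median to an end of the span, so a step past the end nearer the median may still lie within it.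

This step belongs to the 107 steps counted. On the same geometries the more reliable ωB97M-V/def2-TZVP gives this step a barrier of 34.5 kcal/mol.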